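`C[N+:6]([C-:8](Oc1ccccc1)[CH:3]=[CH2:7])=[CH2:1]`

The question is what must happen at C1-C7, N6-C1, C3-C7 and C8-C3 in `C[N+:6]([C-:8](Oc1ccccc1)[CH:3]=[CH2:7])=[CH2:1]>>C[N:6]1[C:8](Oc2ccccc2)=[CH:3][CH2:7][CH2:1]1`, and where the barrier of this step stands in its class. The step drawn here, read from left to right, is a 1,5-electrocyclisation of a C-vinyl azomethine ylide. The bond to be made is C1-C7, a new bond between the two ends of the chain C1, N6, C8, C3, C7. Nothing has to be broken outright: the three other bonds change in order alone. N6-C1 drops to a single bond, C3-C7 drops to a single bond, and C8-C3 rises to a double bond. The reactant is drawn with a positive formal charge on N6 and a negative formal charge on C8, and these two atoms are directly bonded. N6 bears a methyl group, and its double bond runs to C1, a methylene end with two hydrogens. C8 stands between N6 and C3, bears a phenoxy group through its oxygen and carries no hydrogen. C3 bears one hydrogen and is double-bonded to C7, the second methylene end, so a vinyl group hangs on C8. The methyl group on N6 and the phenyl ring of the phenoxy group stand outside the chain and keep their bonds. In the product, C1-C7 closes a five-membered ring of N6, C8, C3, C7 and C1, and the formal charges are gone. C8 now bears the phenoxy group on a ring double bond to C3, and C7 and C1 are adjacent ring methylene groups. The geometries come from B3LYP-D3(BJ)/def2-SVP; the barriers, electronic energies in the gas phase, count from the reactant at its lowest located minimum. At M06-2X/def2-TZVP this step's barrier is 12.4 kcal/mol, at ωB97M-V/def2-TZVP 9.8 kcal/mol: a move by -2.6 kcal/mol. Its class, 93 steps computed alike, has a median of -1.6 kcal/mol for that change, with eight of ten from -2.4 kcal/mol to -1.4 kcal/mol: this step lies under the lower end of that span. What to allow for on a next step of this class computed alike: 0.8 kcal/mol around the barrier at M06-2X/def2-TZVP with the class's median added, as in eight of ten or more of these steps. For this step the sum did not come within the allowance: 10.8 kcal/mol, 1.0 kcal/mol from its barrier at ωB97M-V/def2-TZVP; with nothing added the two barriers lie 2.6 kcal/mol apart; this step is itself among the 93 steps counted.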